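`c1ccc([C:8]#[N+:1][S-:5])cc1.CS[C:7](C)=[CH2:4]`

One position changes in this series, the group on C7, and six groups are tried there: methylthio, methoxy, 2-furyl, oxazol-2-yl, cyanomethyl and ethyl. Every member joins the same partner, `[S-][N+]#Cc1ccccc1`, to an alkene that carries the varied group and a methyl group on one carbon and has a bare methylene at the other end. Drawn for the methylthio member, the reaction is `c1ccc([C:8]#[N+:1][S-:5])cc1.CS[C:7](C)=[CH2:4]>>CS[C@:7]1(C)[C:8](c2ccccc2)=[N:1][S:5][CH2:4]1`. In the labels, C8 carries the phenyl ring and is bound to N1, and N1 is bound to S5, with the formal positive charge on N1 and the formal negative charge on S5. C4 is the methylene end of the alkene and C7 its substituted end. Two bonds form, C8-C7 and S5-C4. C7-C4 drops to a single bond, and C8-N1, drawn triple in the reactant, stands double in the product. The product `CS[C@@:7]1(C)[CH2:4][S:5][N:1]=[C:8]1c1ccccc1` holds a five-membered ring of three carbon atoms, one nitrogen and one sulfur. The phenyl ring on C8 and the methyl group on C7 are common to all six members, and the varied group stands directly on C7, a ring atom bonded to both C8 and C4.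

The atom that joins the group to C7 sorts the members into three pairs as drawn. In methylthio that atom is sulfur, and in methoxy it is oxygen. In 2-furyl and oxazol-2-yl it is a carbon atom of a five-membered ring that holds oxygen, with nitrogen besides in oxazol-2-yl. In cyanomethyl and ethyl it is an open-chain methylene carbon, bearing a cyano group in the one and a methyl group in the other. How high is the barrier in each pair, and do the pairs overlap? For the energies, the level is ωB97M-V/def2-TZVP//B3LYP-D3(BJ)/def2-SVP in the gas phase, the energies are given in electronic energy and a barrier is counted from the separated molecules, unless something else is named. Within the pair joined through sulfur and oxygen, the barrier in electronic energy above the separated molecules at ωB97M-V/def2-TZVP//B3LYP-D3(BJ)/def2-SVP in the gas phase for the methylthio member, 14.3 kcal/mol, is lower than that for the methoxy member, 16.6 kcal/mol. Within the open-chain pair, the barrier in electronic energy above the separated molecules at ωB97M-V/def2-TZVP//B3LYP-D3(BJ)/def2-SVP in the gas phase for the ethyl member, 13.4 kcal/mol, is higher than that for the cyanomethyl member, 11.4 kcal/mol. The ring-bearing pair opens with a barrier of 9.5 kcal/mol in electronic energy above the separated molecules at ωB97M-V/def2-TZVP//B3LYP-D3(BJ)/def2-SVP in the gas phase for the 2-furyl member. Its partner member has a barrier of 8.5 kcal/mol in electronic energy above the separated molecules at ωB97M-V/def2-TZVP//B3LYP-D3(BJ)/def2-SVP in the gas phase for the oxazol-2-yl member. The series as a whole covers a range of 8.1 kcal/mol between the lowest and the highest value of the barrier in electronic energy above the separated molecules at ωB97M-V/def2-TZVP//B3LYP-D3(BJ)/def2-SVP in the gas phase in the series.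

Which other quantity changes from member to member along with these barriers? Before charges and bond orders enter, bond orders are Wiberg bond orders in the IAO basis and charges are IAO charges, at B3LYP-D3(BJ)/def2-SVP. What charge does C7 carry in the reactant, where the group sits? The pair joined through sulfur and oxygen shows a charge of -0.08 e on C7 at the reactant end of the path for the methylthio member and a charge of 0.21 e on C7 at the reactant end of the path for the methoxy member. The ring-bearing pair shows a charge of 0.01 e on C7 at the reactant end of the path for the 2-furyl member and a charge of 0.00 e on C7 at the reactant end of the path for the oxazol-2-yl member. The open-chain pair shows a charge of 0.03 e on C7 at the reactant end of the path for the cyanomethyl member and a charge of 0.04 e on C7 at the reactant end of the path for the ethyl member. Across the series the barrier in electronic energy above the separated molecules at ωB97M-V/def2-TZVP//B3LYP-D3(BJ)/def2-SVP in the gas phase shows no usable straight-line relation with the charge on C7 at the reactant end of the path.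

How far have the new bonds come at the saddle point? The transition state is early in all six members. The two forming bonds have made 32% of their change in bond order on average at the transition state of the methylthio member, and the two forming bonds have made 34% of their change in bond order on average at the transition state of the oxazol-2-yl member. How evenly do the two forming bonds change? At the transition state of the methylthio member, S5-C4 and C8-C7 are about equally far along, and S5-C4 and C8-C7 are about equally far along at the transition state of the ethyl member. As a number, the calculation has a synchronicity of 0.95 at the transition state of the methylthio member and a synchronicity of 0.95 at the transition state of the ethyl member. Elsewhere in the series stand a synchronicity of 1.00 at the transition state of the methoxy member and a synchronicity of 0.92 at the transition state of the cyanomethyl member. The ring-bearing pair has a synchronicity of 0.82 at the transition state of the 2-furyl member and a synchronicity of 0.80 at the transition state of the oxazol-2-yl member.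

The lengths of the forming bonds remain. The optimised structures have C8-C7 measuring 2.28 Å at the transition state of the methylthio member, C8-C7 measuring 2.24 Å at the transition state of the methoxy member and C8-C7 measuring 2.32 Å at the transition state of the 2-furyl member. The other three have C8-C7 measuring 2.32 Å at the transition state of the oxazol-2-yl member, C8-C7 measuring 2.29 Å at the transition state of the cyanomethyl member and C8-C7 measuring 2.29 Å at the transition state of the ethyl member. Does this length go along with the barrier?

Among the six members, in every pair that differs in both, the lower barrier in electronic energy above the separated molecules at ωB97M-V/def2-TZVP//B3LYP-D3(BJ)/def2-SVP in the gas phase goes with the longer C8-C7 distance at the transition state; in six further pairs the barrier differs though that distance does not.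

The second forming bond is S5-C4. In rising order of the length of S5-C4 at the transition state: the oxazol-2-yl member, 2.47 Å, and the 2-furyl member, 2.49 Å, about the same; the cyanomethyl member, 2.57 Å, and the methylthio member, 2.59 Å, and the ethyl member, 2.60 Å, and the methoxy member, 2.60 Å, about the same. Does this distance go along with the barrier?

Among the six members, in every pair that differs in both, the lower barrier in electronic energy above the separated molecules at ωB97M-V/def2-TZVP//B3LYP-D3(BJ)/def2-SVP in the gas phase goes with the shorter S5-C4 distance at the transition state; in five further pairs the barrier differs though that distance does not.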